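Before any energy, a sceptic asks what the drawing alone can vouch for. The step is `C[C@@H](O[Si](C)(C)C)[CH:7]=[O+:4][BH3-:8]>>C[C@@H](O[Si](C)(C)C)[CH2:7][O:4][BH2:8]`. On the left, C7 bears one hydrogen of its own and is joined to a stereogenic carbon that carries a methyl group and a trimethylsilyloxy group. C7 is doubly bonded to O4, which has a formal positive charge. O4 in turn bears B8, with a formal negative charge and three hydrogens, among them H8. On the right, the former H8 stands on C7, O4 links C7 and B8 by single bonds, and no formal charge remains. So H8-C7 forms, B8-H8 breaks, and C7-O4 drops to a single bond. The stereogenic carbon and its groups are drawn alike on both sides. The step drawn here, read from left to right, is a hydride shift from boron to carbon in the Lewis adduct of a borane and a carbonyl compound.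

What has to be known next is where the structures come from. The saddle point and the minima on both sides were optimised at B3LYP-D3(BJ)/def2-SVP in gas phase, and each further level named below is a single point on those geometries. That leaves three questions. How high is the barrier that H8 has to pass on its way from B8 to C7? What does each further level give for this same saddle point? And how far does each of those numbers lie from the one at the level of the geometry? Read every energy as electronic energy at B3LYP-D3(BJ)/def2-SVP in the gas phase unless the sentence names something else, and every barrier as measured from the reactant at its lowest located minimum.

The passage of H8 from B8 to C7 faces a 15.2 kcal/mol barrier in electronic energy above the reactant at its lowest located minimum at B3LYP-D3(BJ)/def2-SVP in the gas phase. What becomes of that number on the same structures at other levels? Keep the basis set and exchange the functional, and the calculation has a 14.1 kcal/mol barrier in electronic energy above the reactant at its lowest located minimum at PBE0-D3(BJ)/def2-SVP//B3LYP-D3(BJ)/def2-SVP in the gas phase. A different functional with a different basis set brings a 13.5 kcal/mol barrier in electronic energy above the reactant at its lowest located minimum at M06-2X/6-31G(d)//B3LYP-D3(BJ)/def2-SVP in the gas phase. One further functional comes with two basis sets. With the first of them, the same saddle point shows a 12.7 kcal/mol barrier in electronic energy above the reactant at its lowest located minimum at ωB97X-D/6-311+G(d,p)//B3LYP-D3(BJ)/def2-SVP in the gas phase. The second basis set gives a 12.6 kcal/mol barrier in electronic energy above the reactant at its lowest located minimum at ωB97X-D/def2-TZVP//B3LYP-D3(BJ)/def2-SVP in the gas phase.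

Now the far end of the step: what separates the reactant from the product? The answer at the level of the geometry is a -40.4 kcal/mol reaction energy in electronic energy between the reactant and the product, each at its lowest located minimum at B3LYP-D3(BJ)/def2-SVP in the gas phase. The same pair of minima then yields a -40.6 kcal/mol reaction energy in electronic energy between the reactant and the product, each at its lowest located minimum at PBE0-D3(BJ)/def2-SVP//B3LYP-D3(BJ)/def2-SVP in the gas phase. Next comes a -43.8 kcal/mol reaction energy in electronic energy between the reactant and the product, each at its lowest located minimum at M06-2X/6-31G(d)//B3LYP-D3(BJ)/def2-SVP in the gas phase. The two remaining single points bring a -41.9 kcal/mol reaction energy in electronic energy between the reactant and the product, each at its lowest located minimum at ωB97X-D/6-311+G(d,p)//B3LYP-D3(BJ)/def2-SVP in the gas phase and a -41.9 kcal/mol reaction energy in electronic energy between the reactant and the product, each at its lowest located minimum at ωB97X-D/def2-TZVP//B3LYP-D3(BJ)/def2-SVP in the gas phase.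

That leaves the last question, how far each barrier lies from the one at the level of the geometry. Taking the levels in the same order, set against B3LYP-D3(BJ)/def2-SVP, PBE0-D3(BJ)/def2-SVP//B3LYP-D3(BJ)/def2-SVP lowers the barrier, counted from the reactant at its lowest located minimum, by 1.1 kcal/mol, both in electronic energy in the gas phase. For the next level, set against B3LYP-D3(BJ)/def2-SVP, M06-2X/6-31G(d)//B3LYP-D3(BJ)/def2-SVP lowers the barrier, counted from the reactant at its lowest located minimum, by 1.7 kcal/mol, both in electronic energy in the gas phase. With the first of the two remaining basis sets, set against B3LYP-D3(BJ)/def2-SVP, ωB97X-D/6-311+G(d,p)//B3LYP-D3(BJ)/def2-SVP lowers the barrier, counted from the reactant at its lowest located minimum, by 2.5 kcal/mol, both in electronic energy in the gas phase. With the second, set against B3LYP-D3(BJ)/def2-SVP, ωB97X-D/def2-TZVP//B3LYP-D3(BJ)/def2-SVP lowers the barrier, counted from the reactant at its lowest located minimum, by 2.6 kcal/mol, both in electronic energy in the gas phase.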